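`CCC[NH+:8](CCC)[BH3-:7].[CH2:4]=[O:5]`

Two bonds have to be made here and two broken, all in the same step: H7-C4 forms at the carbon of the carbonyl and H8-O5 forms at its oxygen, while B7-H7 breaks at boron and H8-N8 breaks at nitrogen. C4-O5 drops to a single bond. With the reacting atoms labelled, the whole reaction reads `CCC[NH+:8](CCC)[BH3-:7].[CH2:4]=[O:5]>>CCC[N:8](CCC)[BH2:7].[CH3:4][OH:5]`.

The reagent that loses the hydrogens is dipropylamine borane, `[BH3-:7][NH+:8](CCC)CCC`. Its nitrogen, N8, carries two propyl groups, the hydrogen H8 and the boron B7, and it has a positive formal charge as drawn. B7 carries three hydrogens, H7 among them, and has a negative formal charge as drawn. Each propyl group is attached to N8 through its end carbon, and none of its bonds changes in the drawn reaction.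

The other reactant is formaldehyde, `[CH2:4]=[O:5]`. Its carbon, C4, carries two hydrogens and its double bond to O5, with no carbon group attached. O5 carries no hydrogen as drawn.

Two products come out. Formaldehyde ends up as methanol, `[CH3:4][OH:5]`: C4 now carries three hydrogens, the former H7 among them, and O5 carries the former H8. The boron and nitrogen end up in `[BH2:7][N:8](CCC)CCC`, an uncharged molecule as drawn. N8 keeps both propyl groups and stays joined to B7, which keeps its two remaining hydrogens. Counting atoms across the arrow, the boron and nitrogen molecule hands over two hydrogens, H7 from boron and H8 from nitrogen, and formaldehyde takes up both.

As drawn, this reaction is a transfer of two hydrogens from an amine borane to a carbonyl group; a card of that class is counted over 43 such reactions that we have computed ourselves, each with a path that joins its two ends; all of them pair ammonia borane or an amine borane with an aliphatic aldehyde; the card was counted without this reaction, of which the same holds. Energies are electronic energies at ωB97M-V/def2-TZVP//B3LYP-D3(BJ)/def2-SVP in the gas phase; a barrier counts from the separated molecules. Eight of ten barriers of the card lie between 0.8 kcal/mol and 5.4 kcal/mol; the median, 2.9 kcal/mol, is the estimate for this reaction. How far such an estimate carries, the members show: left out in turn and given the median of the others, they are missed by 1.8 kcal/mol on the mean; for 65% of them the estimate lies within two kcal/mol. Calculated, this reaction's barrier is 4.4 kcal/mol. Against the card's middle eight tenths this barrier lies inside the span. The estimate missed by 1.5 kcal/mol, too low; that is about as large as the card's mean error of 1.8 kcal/mol. At the saddle point, for H8-O5 the card's middle eight tenths run from 1.33 Å to 1.41 Å; the median of all, 1.38 Å, is the estimate; the calculated length, 1.39 Å, lies 0.01 Å from it; for H7-C4 the card's middle eight tenths run from 1.36 Å to 1.42 Å; the median of all, 1.39 Å, is the estimate; the calculated length, 1.32 Å, lies 0.07 Å from it; for H8-N8 the card's middle eight tenths run from 1.13 Å to 1.16 Å; the median of all, 1.14 Å, is the estimate; the calculated length, 1.14 Å, lies 0.00 Å from it; for B7-H7 the card's middle eight tenths run from 1.35 Å to 1.38 Å; the median of all, 1.37 Å, is the estimate; the calculated length, 1.41 Å, lies 0.04 Å from it. In the calculation H8-O5 is the longer of the two forming bonds; the estimate has them equally long to within 0.03 Å. The saddle point is central, judged by how far the bond changes have come.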